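Which groups sit on the reacting atoms of this step, drawn as `C[Si](C)(C)OC[C@:6]1(F)[N:5]=[N:7]1>>C[Si](C)(C)OC[C:6]F.[N:5]#[N:7]`?

As drawn, from left to right, this step is a loss of dinitrogen from a diazirine to a carbene.

The reacting atoms are C6, N5 and N7. C6 bears a fluorine and a methylene group besides its bonds to N5 and N7. That methylene group is joined through an oxygen to a trimethylsilyl group. N5 and N7 carry no substituent of any kind: each is bonded only within the ring.

What is the molecule on the left? It is a neutral diazirine, with a three-membered ring of one carbon and two nitrogen atoms and a double bond between the two nitrogens.

What stands on the right? There are two neutral molecules where the left side has one. One is the carbene, an open chain that ends in C6, which is a ring member on the left and the carbene carbon on the right, with two bonds. The other is dinitrogen, made of N5 and N7 alone.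

Which bonds are gone? C6-N5 and C6-N7 break, and with them the link between the carbon and the two nitrogens.

Which bonds are new? The right side has no bond between atoms that are unbonded on the left. N5-N7 rises to a triple bond.

The two reaction energies told here are taken between the separate, relaxed molecules of the two sides, as the product side's energy less the reactant side's; in this class one molecule becomes two; the level is B3LYP-D3(BJ)/def2-SVP in the gas phase, for geometries and harmonic frequencies too; each species counts as an ideal gas at 1 atm, 298.15 K.

The electronic reaction energy of this step, 13.0 kcal/mol, becomes -1.7 kcal/mol in free energy: the correction amounts to -14.7 kcal/mol.

The entropy term alone comes to -11.5 kcal/mol: two molecules move and turn freely where one did, and what was vibration is now free motion; the remaining -3.2 kcal/mol of the correction comes from zero-point energy and thermal enthalpy.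

Class aside, over 8,144 computed steps in which one molecule becomes two, none larger than 24 non-hydrogen atoms, the median correction is -15.1 kcal/mol, four in five from -17.1 kcal/mol to -13.3 kcal/mol; so a step of no known class is estimated by its electronic reaction energy less 15.1 kcal/mol, with 2.0 kcal/mol as the margin. That margin comes from the steps counted, most of which lose a small molecule, and does not hold for every class: many steps that split a molecule take off about 18 kcal/mol.

Narrowed to this class (107 counted steps) the median correction is -14.3 kcal/mol and four in five fall between -14.8 kcal/mol and -12.9 kcal/mol; this step lies inside that range.

The class's rule gives a further step's reaction energy in free energy as its electronic reaction energy less 14.3 kcal/mol, give or take 1.4 kcal/mol, that range's farthest reach from its median; the two margins come from how far the corrections scatter; the error of the level itself is in neither.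

The coarser rule, worked on this step, gives -2.1 kcal/mol where the calculation has -1.7 kcal/mol: 0.4 kcal/mol apart, inside the coarser rule's margin of 2.0 kcal/mol.

With the class's median instead, 13.0 kcal/mol less 14.3 kcal/mol makes -1.3 kcal/mol, 0.4 kcal/mol away from the computed -1.7 kcal/mol, inside the class's margin of 1.4 kcal/mol; of the two rules neither lands nearer. This step's electronic reaction energy is better taken from ωB97M-V/def2-TZVP, which on the same geometries gives +6.5 kcal/mol.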